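Start with what the drawing shows, and accept nothing else yet. The diene `CS/[CH:4]=[CH:1]/[CH:8]=[CH2:5]` carries a methylthio group on its terminal carbon C4, and its other end, C5, is a methylene end. The aldehyde `C1COC([CH:3]=[O:2])O1` has its carbon-oxygen double bond between C3 and O2, and C3 bears a dioxolane group, a ring of five atoms. So one reacting atom of each molecule carries a group: C4 the sulfur, C3 the dioxolane group.

Which atom of the diene meets which atom of the aldehyde? Two pairings can be drawn. The ortho pairing, here as the exo path, is `CS/[CH:4]=[CH:1]/[CH:8]=[CH2:5].C1COC([CH:3]=[O:2])O1>>CS[C@@H:4]1[CH:1]=[CH:8][CH2:5][O:2][C@H:3]1C1OCCO1`. There C4-C3 forms and C5-O2 forms, and the carbon with the sulfur meets the carbon with the dioxolane group. The meta pairing, here as the endo path, is `CS/[CH:4]=[CH:1]/[CH:8]=[CH2:5].C1COC([CH:3]=[O:2])O1>>CS[C@H:4]1[CH:1]=[CH:8][CH2:5][C@@H:3](C2OCCO2)[O:2]1`. There C5-C3 forms and C4-O2 forms, and the carbon with the sulfur meets the oxygen. Each pairing closes a new ring of six atoms. Each pairing comes as an endo and an exo path, four paths in all from the same starting structures.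

What might one look for before any calculation? The forecaster reasoned that the thioether on C4 would act as a donor. It expected C5 to be the electron-rich end of the diene and C3 the electron-poor end of the aldehyde. The forecaster argued that the meta pairing would be the natural one, joining those two ends. The forecaster thought that the ortho pairing would join the wrong polarities and would force the methylthio and dioxolane groups together at the forming bond. The saturated dioxolane group was thought to bring no electronic reward in the endo arrangement and only a cost. The forecaster expected that the barriers would rise from exo meta through endo meta and exo ortho to endo ortho.

Unless something else is named, barriers are counted from the separated molecules and given in electronic energy, in the gas phase, at ωB97M-V/def2-TZVP//B3LYP-D3(BJ)/def2-SVP. Concerning the four barriers, the blind forecast that the barriers would rise in the order the exo meta path, the endo meta path, the exo ortho path and the endo ortho path holds as far as the calculation tells them apart: in rising order of the barrier in electronic energy above the separated molecules at ωB97M-V/def2-TZVP//B3LYP-D3(BJ)/def2-SVP in the gas phase: the endo meta path, 13.6 kcal/mol, and the exo meta path, 14.2 kcal/mol, about the same; the endo ortho path, 20.5 kcal/mol, and the exo ortho path, 20.5 kcal/mol, about the same.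

How wide is the spread? Over the four paths the calculation gives a range of 6.9 kcal/mol between the lowest and the highest value of the barrier in electronic energy above the separated molecules at ωB97M-V/def2-TZVP//B3LYP-D3(BJ)/def2-SVP in the gas phase in the series. Where does that gap lie? In the calculation, the barrier in electronic energy above the separated molecules at ωB97M-V/def2-TZVP//B3LYP-D3(BJ)/def2-SVP in the gas phase of the endo meta path lies 6.9 kcal/mol below that of the endo ortho path. On the exo side of the ortho pairing, the barrier in electronic energy above the separated molecules at ωB97M-V/def2-TZVP//B3LYP-D3(BJ)/def2-SVP in the gas phase of the endo meta path lies 6.9 kcal/mol below that of the exo ortho path. And inside the meta pairing? Here the barrier in electronic energy above the separated molecules at ωB97M-V/def2-TZVP//B3LYP-D3(BJ)/def2-SVP in the gas phase of the exo meta path and that of the endo meta path lie 0.6 kcal/mol apart, which counts as about the same. Can either of those two be named ahead of the other? The endo meta path and the exo meta path lie too close to name a winner.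

Now the bonds themselves need a measure: by bond order is meant the Wiberg bond order in the IAO basis, by charge the IAO charge, at B3LYP-D3(BJ)/def2-SVP. With that settled, how far has each new bond come at its transition state?

Begin with the exo ortho path. Here C4-C3 has made 45% of its change in bond order at the transition state of the exo ortho path, and C5-O2 has made 40% of its change in bond order. As for its place on the path, the transition state of the exo ortho path is central.

On the endo meta path, C5-C3 has made 52% of its change in bond order at the transition state of the endo meta path, and C4-O2 has made 19% of its change in bond order. C5-C3 is further along than C4-O2 at the transition state of the endo meta path, and the transition state of the endo meta path is early.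

What of the exo meta path? The calculation has C5-C3 has made 52% of its change in bond order at the transition state of the exo meta path, and C4-O2 has made 26% of its change in bond order. Put the other way round, at the transition state of the exo meta path, C4-O2 is less advanced than C5-C3, and the transition state of the exo meta path is early.

That leaves the endo ortho path. Here C4-C3 has made 46% of its change in bond order at the transition state of the endo ortho path, and C5-O2 has made 42% of its change in bond order. Its position needs stating too: the transition state of the endo ortho path is central.

Where does the charge sit at these saddle points? The endo meta path shows C5 with a charge of -0.30 e at the transition state of the endo meta path, C4 with a charge of -0.15 e and C3 with a charge of 0.15 e. The endo ortho path shows C4 with a charge of -0.26 e at the transition state of the endo ortho path, C5 with a charge of -0.12 e and C3 with a charge of 0.12 e.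

And O2, the oxygen atom that comes from the carbonyl group on every path? In rising order of the charge on O2 at the transition state: the endo meta path, -0.54 e; the exo meta path, -0.50 e; the exo ortho path, -0.44 e, and the endo ortho path, -0.43 e, about the same.

Does the charge on O2 at the transition state go along with the barrier here?

Among the four paths, in every pair that differs in both, the lower barrier in electronic energy above the separated molecules at ωB97M-V/def2-TZVP//B3LYP-D3(BJ)/def2-SVP in the gas phase goes with the more negative charge on O2 at the transition state.

The products come next. In rising order of the reaction energy in electronic energy between the separate, relaxed molecules of the two sides at ωB97M-V/def2-TZVP//B3LYP-D3(BJ)/def2-SVP in the gas phase: the exo meta path, -35.0 kcal/mol; the endo meta path, -32.1 kcal/mol; the exo ortho path, -30.7 kcal/mol; the endo ortho path, -29.5 kcal/mol.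

Does the reaction energy go along with the barrier here?

Among the four paths, in every pair that differs in both, the lower barrier in electronic energy above the separated molecules at ωB97M-V/def2-TZVP//B3LYP-D3(BJ)/def2-SVP in the gas phase goes with the lower reaction energy between the separate, relaxed molecules of the two sides.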